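Let us start with what we can read off the board: `FC(F)(F)c1ccc([C:6]#[N+:5][N-:9][C:1](C2CC2)=[O:7])cc1>>FC(F)(F)c1ccc(-[c:6]2[o:7][c:1](C3CC3)[n:9][n:5]2)cc1`. C6 carries a benzene ring, and that ring bears a trifluoromethyl group para to C6. C6 is tied to N5 by a triple bond. N5 carries a formal plus charge, and its neighbour N9 carries a formal minus charge, so the molecule as a whole is neutral. N9 is bonded to C1, and C1 holds the cyclopropyl ring and a double bond to O7.

As drawn, from left to right, this step is a ring closure of an N-acyl nitrile imine to a 1,3,4-oxadiazole.

Let us trace the chain with a finger: C6, N5, N9, C1, O7. C6-O7 is the bond drawn as new, so it joins the two ends of that chain. The new ring on the right of the board has five atoms, and the structure there carries no formal charges. On the left, C6-N5 is drawn triple, C1-O7 double and N9-C1 single; on the right, all three are bonds of the ring. The benzene ring and the cyclopropyl ring stand on both sides of the arrow, and we mark no bond of theirs as changing.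

Now we walk the path from the reactant end to the product end. For C6-O7 we read a length and a bond order, and by bond order is meant the Wiberg bond order in the IAO basis. For the energies, unless something else is named, barriers are counted from the minimum at the reactant end of the path and given in electronic energy, in the gas phase, at B3LYP-D3(BJ)/def2-SVP. The path has a single stage.

Where does the transition state lie? The transition state lies at 29% of the stretch of the path in which the bonds change. How far has the bond change come at the transition state? Judged by how far the bond change has come at the transition state, 16% (under 40% early, over 60% late), the transition state is early; the per cent of the stretch says where it lies on the way, which is another measure.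

We put our finger on C6 and O7 and read off the bond between them: 29% of the way along the stretch of the path in which the bonds change, the electronic energy at B3LYP-D3(BJ)/def2-SVP in the gas phase lies 5.9 kcal/mol above the minimum at the reactant end of the path; C6-O7 measures 2.31 Å (bond order 0.21).

How high is the climb from the reactant end? We find a barrier of 5.9 kcal/mol in electronic energy above the minimum at the reactant end of the path at B3LYP-D3(BJ)/def2-SVP in the gas phase. Right beside it stands a barrier of 4.6 kcal/mol in electronic energy above the minimum at the reactant end of the path at ωB97M-V/def2-TZVP//B3LYP-D3(BJ)/def2-SVP in the gas phase.

Back on the path, we take C6-O7 once more: 75% of the way along the stretch of the path in which the bonds change, the electronic energy at B3LYP-D3(BJ)/def2-SVP in the gas phase lies 5.7 kcal/mol below the minimum at the reactant end of the path; C6-O7 measures 1.76 Å (bond order 0.72). At 75% of that stretch the path is not yet at its end: the energy there lies 26.5 kcal/mol above the minimum at the product end of the path. The calculation gives a reaction energy that comes to -32.2 kcal/mol in electronic energy between the minima at the two ends of the path at B3LYP-D3(BJ)/def2-SVP in the gas phase. This step's reaction energy is better taken from ωB97M-V/def2-TZVP, which on the same geometries gives -41.6 kcal/mol.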